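Start with the groups on and next to the reacting atoms, as drawn in `O=[S:2]1(=O)[CH2:7][C:5](Cl)=[C:8](C(F)F)[CH2:3]1>>O=[S:2]=O.FC(F)[C:8]([C:5](Cl)=[CH2:7])=[CH2:3]`: S2 carries two doubly bonded oxygens, C5 carries a chlorine, C8 carries a difluoromethyl group, and C3 and C7 are plain methylene carbons. The step drawn here, read from left to right, is a cheletropic loss of sulfur dioxide from a 3-sulfolene to a diene.

The reactant is a five-membered ring of S2, C7, C5, C8 and C3, with no formal charge on any atom. S2 is the sulfonyl sulfur, bonded to the two methylene carbons C7 and C3. Going round from S2, C7 is bonded to C5, C5 is double-bonded to C8, C8 is bonded to C3, and C3 is bonded back to S2. The one ring double bond sits between the two substituted carbons, and each of these carries one substituent and no hydrogen. The two neighbours of sulfur each carry two hydrogens: C7 is attached to the chlorine-bearing C5, and C3 is attached to C8 with its difluoromethyl group.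

Five bonds change. C7-S2 breaks and C3-S2 breaks. C7-C5 rises to a double bond, C8-C3 rises to a double bond, and C5-C8 drops to a single bond. No bond forms between atoms that were apart in the reactant. The carbon-chlorine bond, the bonds inside the difluoromethyl group and the sulfur-oxygen bonds stay as drawn on both sides. The carbon skeleton is now an open chain with a terminal methylene at each end, chlorine on C5 and the difluoromethyl group on C8. The second product is sulfur dioxide, S2 with its two oxygens and no carbon.

B3LYP-D3(BJ)/def2-SVP, gas phase, for energies, geometries and harmonic frequencies alike; in this class one molecule passes through the saddle point, and both barriers count from the reactant at its lowest located minimum. The energy that vibrations keep at absolute zero, the zero-point energy, differs between starting point and saddle point: that difference is added. A correction of -2.1 kcal/mol leads from 21.4 kcal/mol in electronic energy to 19.3 kcal/mol with zero-point energy. In the 488 reactions counted for this class the median correction is -2.0 kcal/mol, four in five from -2.2 kcal/mol to -1.7 kcal/mol. Among these reactions a correction of -2.0 kcal/mol brought the electronic barrier to the one with zero-point energy, within a margin of 0.3 kcal/mol, in at least four cases in five. Here: 19.4 kcal/mol with the median correction, 19.3 kcal/mol by the calculation: 0.1 kcal/mol apart, inside the margin. B3LYP-D3(BJ)/def2-SVP puts this step's electronic barrier too low: on the same geometries ωB97M-V/def2-TZVP gives 35.1 kcal/mol.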